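The bonds to be made and broken, named by their atom labels, stand in this reaction: `[H]/[N:1]=[CH:4]/C(N)[C:6](C)([OH:5])[C:2](C)=O>>C[C:2](=O)[CH:4](C(N)[C:6](C)=[O:5])[NH2:1]`. In this step, as in every member of its class, a carbon-carbon bond forms, a hydrogen-nitrogen bond forms, a carbon-carbon bond breaks, a hydrogen-oxygen bond breaks, a carbon-oxygen single bond becomes a double bond and a carbon-nitrogen double bond becomes a single bond; the members are steps that start from one molecule, all from a public data set and recomputed here. The sorting looks at the changing bonds and at which of them share an atom, at nothing beyond in the molecule; the members hold up to 10 non-hydrogen atoms. The reactant `[H]/[N:1]=[CH:4]/C(N)[C:6](C)([OH:5])[C:2](C)=O` is an open chain with an imine at one end and a ketone at the other. N1 bears one hydrogen and a double bond to C4, and C4 bears one hydrogen. The next carbon along the chain bears an amino group and one hydrogen, and it links C4 to C6. C6 carries no hydrogen: it bears a methyl group, the hydroxyl oxygen O5 with its hydrogen H5, and the carbonyl carbon C2. C2 in turn bears a methyl group and a carbonyl oxygen. Two of the changes concern the carbon skeleton: C6-C2 breaks and C4-C2 forms, the new bond joining the carbonyl carbon C2 to the imine carbon. Two concern H5: O5-H5 breaks and N1-H5 forms. C6-O5 rises to a double bond, and C4-N1 drops to a single bond. At the saddle point the reacting atoms C2, C4, N1, H5, O5 and C6 form a ring of six atoms. The product `C[C:2](=O)[CH:4]([NH2:1])C(N)[C:6](C)=[O:5]` is new in two places: C6 is now a ketone carbon bearing its methyl group, and C4 bears an amino group N1 with two hydrogens, one of them the former H5, as well as the acetyl group of C2 and one hydrogen. The two barriers are taken from the minimum at the reactant end of the path; one level serves throughout, B3LYP-D3(BJ)/def2-SVP in the gas phase, for geometries and harmonic frequencies too; in this class one molecule passes through the saddle point. No vibration is ever at rest; what all of them keep at absolute zero is the zero-point energy, and its change enters the barrier. A correction of -2.8 kcal/mol leads from this step's barrier of 49.8 kcal/mol in electronic energy to 47.0 kcal/mol with zero-point energy. Four in five of 30 counted steps of the class show a correction from -4.1 kcal/mol to -2.1 kcal/mol, median -3.0 kcal/mol; this step's correction lies inside that range. With only the electronic barrier of a further step in hand: take off 3.0 kcal/mol, keep 1.1 kcal/mol as margin; at least four of five counted steps lay inside. Here: 49.8 kcal/mol less 3.0 kcal/mol leaves 46.8 kcal/mol, against 47.0 kcal/mol computed: 0.2 kcal/mol apart, inside the margin.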